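Let us start with what is drawn on the board. The reactant is `C=[C:2]([C:6](C)=O)/[CH:9]=[CH:8]\O`. C2 is the inner carbon of a diene: it carries a terminal methylene group by a double bond, the acetyl carbon C6, and C9. C9 is doubly bonded to C8, and C8 bears the hydroxyl group. C6 is the carbonyl carbon, with its own methyl group and oxygen. The product is `C=[C:2]=[CH:9][CH:8](O)[C:6](C)=O`. There the acetyl group stands on C8, next to the hydroxyl group, and C2 sits in the middle of an allene.

So the bookkeeping is short. C6-C8 forms and C6-C2 breaks. C2-C9 rises to a double bond, and C8-C9 drops to a single bond. The atoms C6, C2, C9 and C8 make up the ring of four atoms at the transition state. The acetyl group walks from one end of a three-carbon unit to the other.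

What would one expect from the structures alone? The forecaster reasoned that a thermal shift of a carbon group across an allyl unit should be costly. It reasoned that the carbonyl of the migrating group could take up electron density and ease the passage somewhat. The forecaster thought the hydroxyl group would feed density into the three-carbon unit and support such a polarised passage. It also expected the loss of conjugation in the product to keep the barrier up. From the polarisation the forecaster expected C6-C2 to loosen before C6-C8 closes. The transition state was guessed to be central, and the path was expected to run in one continuous stage.

Now we walk along the path, and we need our conventions on the board: what follows is electronic energy at B3LYP-D3(BJ)/def2-SVP in the gas phase wherever nothing else is named, with each barrier counted from the minimum at the reactant end of the path. One more: by bond order is meant the Wiberg bond order in the IAO basis.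

The place to look is C6, caught between its old partner and its new one, at the top of the profile: at 65% of the stretch of the path in which the bonds change the electronic energy at B3LYP-D3(BJ)/def2-SVP in the gas phase is 87.1 kcal/mol above the minimum at the reactant end of the path, with C6-C8 at 1.93 Å (bond order 0.49), C6-C2 at 1.92 Å (0.47). As for the height of the climb, the calculation gives an 87.1 kcal/mol barrier in electronic energy above the minimum at the reactant end of the path at B3LYP-D3(BJ)/def2-SVP in the gas phase. A single-point check on the same geometry yields an 84.1 kcal/mol barrier in electronic energy above the minimum at the reactant end of the path at ωB97M-V/def2-TZVP//B3LYP-D3(BJ)/def2-SVP in the gas phase. Regarding that number, the blind forecast of 38.0 kcal/mol for the barrier in electronic energy above the minimum at the reactant end of the path at B3LYP-D3(BJ)/def2-SVP in the gas phase came out 49.1 kcal/mol too low.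

Where does this saddle point stand among the bond changes? The blind forecast that the transition state would be central holds: judged by how far the bond changes have come, the transition state is central. Turning to the sequence of the two bonds at C6: the forecast that C6-C2 would change before C6-C8 along the path stays open: the calculation does not settle it.

Next we go on toward the product end and watch the same two distances from C6 once the acetyl group has settled on the carbinol carbon: at 97% of the stretch of the path in which the bonds change the electronic energy at B3LYP-D3(BJ)/def2-SVP in the gas phase is 49.3 kcal/mol above the minimum at the reactant end of the path, with C6-C8 at 1.59 Å (bond order 0.89), C6-C2 at 2.33 Å (0.08).

That leaves the overall shape of the profile. The blind forecast that the path would run in one stage holds: the path has a single stage.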